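`C/[CH:9]=[CH:5]/[CH:8]=[CH:6]/Cl.NC(=O)[CH:3]=[CH2:1]`

Two carbon-carbon bonds have to be made in this cycloaddition: C9-C1 forms and C6-C3 forms. No bond of the drawn structures is lost outright. Within the diene `C/[CH:9]=[CH:5]/[CH:8]=[CH:6]/Cl`, C9-C5 drops to a single bond and C8-C6 drops to a single bond, while C5-C8 between them rises to a double bond. In the alkene partner `NC(=O)[CH:3]=[CH2:1]`, C1-C3 drops to a single bond. The methyl group stands on C9, the chlorine on C6 and the carboxamide group on C3, so that in the product `C[C@H]1C=C[C@@H](Cl)[C@@H](C(N)=O)C1` the chlorine-bearing carbon and the amide-bearing carbon are neighbours in a six-membered carbocycle. At the saddle point the reacting atoms form a ring of six atoms, with the diene s-cis and the approach endo.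

The saddle point and the minima on both sides were optimised at B3LYP-D3(BJ)/def2-SVP; the remaining levels enter as single points on those geometries. What this case can show is limited to one matter. How high is the barrier of this step at each level considered, and how far does each value stand from that of the geometry's own level? As to the convention, barriers are counted from the separated molecules; unless something else is named they are given in electronic energy, in the gas phase, at B3LYP-D3(BJ)/def2-SVP.

At the geometry's own level the step has a barrier in electronic energy above the separated molecules at B3LYP-D3(BJ)/def2-SVP in the gas phase that comes to 9.3 kcal/mol. The single points yield, to begin with, a barrier in electronic energy above the separated molecules at B3LYP/def2-SVP//B3LYP-D3(BJ)/def2-SVP in the gas phase that comes to 21.3 kcal/mol. Next in the series stands a barrier in electronic energy above the separated molecules at B3LYP-D3(BJ)/def2-TZVP//B3LYP-D3(BJ)/def2-SVP in the gas phase that comes to 14.0 kcal/mol. A further level has a barrier in electronic energy above the separated molecules at M06-2X/6-31G(d)//B3LYP-D3(BJ)/def2-SVP in the gas phase that comes to 12.2 kcal/mol. The calculation then finds a barrier in electronic energy above the separated molecules at ωB97X-D/def2-SVP//B3LYP-D3(BJ)/def2-SVP in the gas phase that comes to 14.0 kcal/mol. The series closes with a barrier in electronic energy above the separated molecules at ωB97M-V/def2-TZVP//B3LYP-D3(BJ)/def2-SVP in the gas phase that comes to 16.5 kcal/mol.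

The differences against the geometry's own level are taken in the same order. Set against B3LYP-D3(BJ)/def2-SVP, B3LYP/def2-SVP//B3LYP-D3(BJ)/def2-SVP raises the barrier, counted from the separated molecules, by 12.0 kcal/mol, both in electronic energy in the gas phase. Set against B3LYP-D3(BJ)/def2-SVP, B3LYP-D3(BJ)/def2-TZVP//B3LYP-D3(BJ)/def2-SVP raises the barrier, counted from the separated molecules, by 4.7 kcal/mol, both in electronic energy in the gas phase. Set against B3LYP-D3(BJ)/def2-SVP, M06-2X/6-31G(d)//B3LYP-D3(BJ)/def2-SVP raises the barrier, counted from the separated molecules, by 2.9 kcal/mol, both in electronic energy in the gas phase. Set against B3LYP-D3(BJ)/def2-SVP, ωB97X-D/def2-SVP//B3LYP-D3(BJ)/def2-SVP raises the barrier, counted from the separated molecules, by 4.7 kcal/mol, both in electronic energy in the gas phase. Set against B3LYP-D3(BJ)/def2-SVP, ωB97M-V/def2-TZVP//B3LYP-D3(BJ)/def2-SVP raises the barrier, counted from the separated molecules, by 7.2 kcal/mol, both in electronic energy in the gas phase.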